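Notes on this one, groups at the reacting atoms as drawn: `CS[C:3](=[S:9])[O:2][C@@H:4](CC(C)C)[CH3:8]>>CS[C:3]([SH:9])=[O:2].CC(C)C[CH:4]=[CH2:8]`. As drawn, from left to right, this step is a Chugaev elimination. The left side is a single molecule, `CS[C:3](=[S:9])[O:2][C@H:4]([CH3:8])CC(C)C`. C3 carries a methylthio group, a double bond to S9 and a single bond to O2, and O2 links C3 to C4. C4 bears one hydrogen, an isobutyl group and C8, and it is a stereocentre. C8 is a methyl carbon, with H8 as one of its three hydrogens. The right side has two molecules. One is `CS[C:3](=[O:2])[SH:9]`, where C3 holds the methylthio group, O2 and S9, and the former H8 sits on S9. The other is the alkene `[CH2:8]=[CH:4]CC(C)C`, where C8 is a methylene end and C4 carries the isobutyl group and one hydrogen; this molecule has no stereocentre. New on the product side is H8-S9, as H8 passes from C8 to S9. C8-H8 and C4-O2 break. C8-C4 rises to a double bond, O2-C3 rises to a double bond, and C3-S9 drops to a single bond. The geometries come from B3LYP-D3(BJ)/def2-SVP and stay the same at both levels; the comparison is of electronic energies in the gas phase; each reaction energy is taken between the separate, relaxed molecules of the two sides. At M06-2X/def2-TZVP this step's reaction energy is 17.0 kcal/mol; at ωB97M-V/def2-TZVP it is 16.3 kcal/mol: the reaction energy shifts by -0.7 kcal/mol. Over 148 counted steps of this class, the shift has a median of -0.8 kcal/mol, eight of ten from -1.5 kcal/mol to -0.3 kcal/mol; this step, one of those counted, lies inside that span. For a further step of this class, take 0.8 kcal/mol off its reaction energy at M06-2X/def2-TZVP to estimate the one at ωB97M-V/def2-TZVP; the margin is 0.7 kcal/mol (how far the span above reaches from its median); such a margin covers the move from one level to the other and says nothing of the error left at the second. On this step: 17.0 kcal/mol less 0.8 kcal/mol gives 16.2 kcal/mol; the value computed at ωB97M-V/def2-TZVP is 16.3 kcal/mol, 0.1 kcal/mol away, inside the margin.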